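Notes to self on one four-membered ring closure. The whole step, with labels on the reacting atoms, is `C[CH:3]=[O:6].N[C:5](N)=[CH2:9]>>C[C@H:3]1[O:6][CH2:9][C:5]1(N)N`. Read the structures before anything else. In the aldehyde `C[CH:3]=[O:6]`, C3 carries a methyl group and a hydrogen and is double-bonded to O6. In the alkene `N[C:5](N)=[CH2:9]`, C5 carries two amino groups and is double-bonded to C9, which is a plain methylene end. The product `C[C@H:3]1[O:6][CH2:9][C:5]1(N)N` is a ring of four atoms, namely C3, O6, C9 and C5, with the methyl group on C3 and both amino groups on C5.

What has to change can be read from the drawings. C3-C5 forms. O6-C9 forms. C5-C9 drops to a single bond, and C3-O6 drops to a single bond. The four reacting atoms make up a ring of four at the saddle point as well.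

Now the blind reasoning from the structures alone. The forecaster reasoned that the two amino groups on C5 push electron density onto C9. It reasoned that C9 should therefore be the nucleophilic site of the alkene, and that C3 should be the electrophilic site of the aldehyde. To the forecaster the bonds demanded here would run against that polarity, so the amino groups were expected to give the transition state no help. The forecaster also argued that a four-centre geometry would suffer from poor orbital overlap, and it expected a high barrier on both counts. On the two new bonds, the forecaster thought that C3-C5 would be somewhat more advanced in bond-order terms. It reasoned that C5 should be the more polarisable centre, that C3 would most want a new partner, and that O6 would engage C9 reluctantly. The carbon-carbon contact was expected to be slightly the shorter of the two.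

On to the geometry of the saddle point. The calculation gives 1.92 Å for C3-C5 and 2.09 Å for O6-C9 at the transition state. On the carbon-carbon distance: the forecast of 2.05 Å for C3-C5 came out 0.13 Å too long, which counts as a hit. On the carbon-oxygen distance: the forecast of 2.10 Å for O6-C9 came out 0.01 Å too long, which counts as a hit.

How far has each bond come? A convention for later reference: charges are IAO charges and bond orders are Wiberg bond orders in the IAO basis, at B3LYP-D3(BJ)/def2-SVP on the data set's geometries. For the new bonds the calculation gives a bond order of 0.45 for C3-C5 at the transition state and a bond order of 0.35 for O6-C9. In shares of the change: C3-C5 has made 49% of its change in bond order, and O6-C9 has made 36% of its change in bond order. On the two new bonds side by side: the blind forecast that C3-C5 would be further along than O6-C9 at the transition state has the numbers leaning in its favour: they put C3-C5 ahead, though not by enough on every measure for a firm call. The two former double bonds show a bond order of 1.21 for C5-C9 at the transition state and a bond order of 1.24 for C3-O6. For the overall balance among the four changing bonds the calculation gives a synchronicity of 0.85 at the transition state. On where this picture stands between the two sides: the saddle point is central.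

Where does the charge sit in the four-membered ring? The aldehyde atoms carry a charge of 0.23 e on C3 at the transition state and a charge of -0.60 e on O6. The alkene atoms carry a charge of 0.14 e on C5 and a charge of -0.07 e on C9.

Only now the energies. The convention for these notes: energies are given in electronic energy at B3LYP-D3/TZVP in the gas phase, unless something else is named, and a barrier is counted from the separate reactants, each as the data set optimised it on its own. The saddle point and the energies, at B3LYP-D3/TZVP, come from the RGD1 data set, which assigned the saddle point to this reaction with a trained classifier and reports no path followed from it at a DFT level; ours, on the data set's geometries, are the bond orders and charges, at B3LYP-D3(BJ)/def2-SVP. For the forward direction the calculation gives a 70.9 kcal/mol barrier in electronic energy at B3LYP-D3/TZVP in the gas phase (above the separate reactants, each as the data set optimised it on its own). On the height of the barrier: the blind forecast of 38.0 kcal/mol for the barrier in electronic energy at B3LYP-D3/TZVP in the gas phase (above the separate reactants, each as the data set optimised it on its own) came out 32.9 kcal/mol too low. Comparing the two sides, the calculation gives a reaction energy in electronic energy at B3LYP-D3/TZVP in the gas phase (between the molecules of the two sides, each as the data set optimised it on its own) that comes to 9.8 kcal/mol. For opening the ring again, the calculation gives a 61.1 kcal/mol reverse barrier in electronic energy at B3LYP-D3/TZVP in the gas phase (above the product as the data set optimised it on its own).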